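`COC(OC)c1ccc(-[c:2]2[n:1][s:4][c:5](=O)[o:9]2)s1`

The reactant holds a five-membered ring of C2, N1, S4, C5 and O9. C2 carries a thiophene ring, and the other carbon next to the thiophene sulfur bears a dimethoxymethyl group. C5 carries the carbonyl oxygen and sits between S4 and O9. The reaction as drawn is `COC(OC)c1ccc(-[c:2]2[n:1][s:4][c:5](=O)[o:9]2)s1>>COC(OC)c1ccc([C:2]#[N+:1][S-:4])s1.O=[C:5]=[O:9]`. As drawn, from left to right, this step is a loss of carbon dioxide from a 1,3,4-oxathiazol-2-one to a nitrile sulfide. Two ring bonds break, C2-O9 and S4-C5. C5 and O9 leave in carbon dioxide, while C2, N1 and S4 stay on the thiophene ring as a chain with a triple bond from C2 to N1, a positive charge on N1 and a negative charge on S4.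

From the structures one would expect the driving force to come almost entirely from carbon dioxide. The forecaster reasoned that the nitrile sulfide would be high in energy, with a weak and polarized link between nitrogen and sulfur. It reasoned that the lost ring bonds and cyclic conjugation would be roughly repaid by the new carbon-oxygen double bond and the triple bond, so the electronic reaction energy should be uphill. The forecaster reasoned that the barrier should owe its height to two bonds stretching at once in a cyclic transition state. A product dipole with too little stabilization to pull that transition state early should add to it.

For all that comes next, barriers are counted from the reactant at its lowest located minimum; unless something else is named they are given in electronic energy, in the gas phase, at ωB97M-V/def2-TZVP//B3LYP-D3(BJ)/def2-SVP. The calculation finds a barrier in electronic energy above the reactant at its lowest located minimum at ωB97M-V/def2-TZVP//B3LYP-D3(BJ)/def2-SVP in the gas phase that comes to 41.5 kcal/mol. As to the height of this climb, the blind forecast of 33.0 kcal/mol for the barrier in electronic energy above the reactant at its lowest located minimum at ωB97M-V/def2-TZVP//B3LYP-D3(BJ)/def2-SVP in the gas phase came out 8.5 kcal/mol too low.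

That figure is bare electronic energy, and the same saddle point can be quoted in other kinds of energy. Zero-point energy comes in next, with a barrier in electronic energy with zero-point energy above the reactant at its lowest located minimum at ωB97M-V/def2-TZVP//B3LYP-D3(BJ)/def2-SVP in the gas phase that comes to 39.4 kcal/mol. Enthalpy brings a barrier in enthalpy above the reactant at its lowest located minimum at ωB97M-V/def2-TZVP//B3LYP-D3(BJ)/def2-SVP in the gas phase that comes to 40.0 kcal/mol. The free energy of activation is the difference in Gibbs free energy between the saddle point and the reactant, the quantity that enters the rate constant of the step. The harmonic treatment yields a barrier in free energy (harmonic, 1 atm) above the reactant at its lowest located minimum at ωB97M-V/def2-TZVP//B3LYP-D3(BJ)/def2-SVP in the gas phase that comes to 37.3 kcal/mol. Treating the low modes after Grimme yields a barrier in free energy (low modes after Grimme, 1 atm) above the reactant at its lowest located minimum at ωB97M-V/def2-TZVP//B3LYP-D3(BJ)/def2-SVP in the gas phase that comes to 38.2 kcal/mol. Moving the standard state brings a barrier in free energy (harmonic, 1 M) above the reactant at its lowest located minimum at ωB97M-V/def2-TZVP//B3LYP-D3(BJ)/def2-SVP in the gas phase that comes to 37.3 kcal/mol and a barrier in free energy (low modes after Grimme, 1 M) above the reactant at its lowest located minimum at ωB97M-V/def2-TZVP//B3LYP-D3(BJ)/def2-SVP in the gas phase that comes to 38.2 kcal/mol.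

The path ends with a reaction energy in electronic energy between the minima at the two ends of the path at ωB97M-V/def2-TZVP//B3LYP-D3(BJ)/def2-SVP in the gas phase that comes to 17.5 kcal/mol. The same two minima carry a reaction energy in electronic energy between the minima at the two ends of the path at B3LYP-D3(BJ)/def2-SVP in the gas phase that comes to 7.7 kcal/mol. Separation of the products brings a reaction energy in electronic energy between the separate, relaxed molecules of the two sides at ωB97M-V/def2-TZVP//B3LYP-D3(BJ)/def2-SVP in the gas phase that comes to 21.8 kcal/mol. The blind forecast of 8.0 kcal/mol for the reaction energy in electronic energy between the separate, relaxed molecules of the two sides at ωB97M-V/def2-TZVP//B3LYP-D3(BJ)/def2-SVP in the gas phase came out 13.8 kcal/mol too low.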